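The groups around the reacting atoms can be read straight off the drawing: `CC(=O)/[CH:4]=[CH:7]/[CH2:6][O:2][C:9](C)=[CH2:5]>>CC(=O)[C@H:4]([CH2:5][C:9](C)=[O:2])[CH:7]=[CH2:6]`. The step drawn here, read from left to right, is a Claisen-type [3,3]-sigmatropic rearrangement of an allyl vinyl or allyl aryl ether, sulfide or amine.

The reactant is an open chain with two carbon-carbon double bonds, one on each side of the ether oxygen O2. At one end of the reacting chain, C4 carries an acetyl group and one hydrogen, and it is double-bonded to C7. That double bond is drawn trans, with the acetyl group on C4 across from C6 on C7. C7 carries one hydrogen and is joined to C6, a methylene group bonded to O2. On the other side of O2 stands C9, which carries a methyl group and is double-bonded to C5, a methylene end. The carbonyl of the acetyl group sits right next to C4, but its carbon and oxygen take no part in the bond changes.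

Six bonds change. The O2-C6 bond breaks, and the C5-C4 bond forms. C9-O2 rises to a double bond, and C5-C9 drops to a single bond. C6-C7 rises to a double bond, and C7-C4 drops to a single bond. At the saddle point the six reacting atoms form a ring with a boat shape.

New in the product are a ketone at C9, which still bears its methyl group, and a vinyl group on C4. C4 now bears four different groups: hydrogen, the acetyl group, that vinyl group and the methylene C5 leading to the new ketone. It is a stereocentre, drawn with one configuration.

Both barriers are electronic energies in the gas phase, counted from the reactant at its lowest located minimum, on geometries from B3LYP-D3(BJ)/def2-SVP. 33.9 kcal/mol at B3LYP/def2-SVP, 29.2 kcal/mol at B3LYP-D3(BJ)/def2-SVP: this step's barrier moves by -4.7 kcal/mol between the two. Eight of ten of the 2,091 steps of its class computed alike show a move between -5.2 kcal/mol and -1.6 kcal/mol, with a median of -3.3 kcal/mol: this step lies inside that span. Add the class's median to a barrier at B3LYP/def2-SVP: in eight of ten or more of these steps the sum lay within 1.9 kcal/mol of the barrier at B3LYP-D3(BJ)/def2-SVP; on a next step of the class allow for as much. On this step itself 33.9 kcal/mol with the median added gives 30.6 kcal/mol, 1.4 kcal/mol from the 29.2 kcal/mol at B3LYP-D3(BJ)/def2-SVP: within that allowance.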